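The bonds to be made and broken stand in the drawn reaction `C[NH:7][C:2](=O)[CH:9](C)C>>C[N:7]=[C:2]=O.C[CH2:9]C`: C9-H7 has to be made, while N7-H7 and C2-C9 have to be broken. What is called its class here: steps of two public data sets, computed anew, whose bonds form, break and change in order between the same elements and in the same pattern as this one's.

The reactant `C[NH:7][C:2](=O)[CH:9](C)C` is a secondary amide. Its nitrogen, N7, bears a methyl group, the hydrogen H7 and the carbonyl carbon C2. C2 bears a doubly bonded oxygen, N7 and C9. C9 is the central carbon of an isopropyl group: it bears two methyl groups, one hydrogen of its own and C2. H7 is the one hydrogen on nitrogen in the molecule, and the migrating atom travels to a carbon that is not bonded to N7. N7 and C9 are both joined to C2, which stands between the atom that gives up H7 and the atom that receives it. The drawn structures carry no formal charge on any atom. The bond from C2 to its oxygen is drawn double on both sides of the reaction and is absent from the list of changes.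

One molecule gives two in this single step. At the saddle point, H7, N7, C2 and C9 form a ring of four atoms. N7-C2 rises to a double bond. The fragment holding N7 and C2 emerges as methyl isocyanate, `C[N:7]=[C:2]=O`, in which C2 bears two double bonds, one to N7 and one to oxygen, and N7 bears its methyl group and a double bond alone. The fragment holding C9 emerges as propane, `C[CH2:9]C`, with H7 as the new hydrogen on C9.

On geometries from B3LYP-D3(BJ)/def2-SVP throughout: electronic energies in the gas phase, with barriers from the minimum at the reactant end of the path. Between B3LYP/def2-SVP and B3LYP-D3(BJ)/def2-SVP this step's barrier moves by 0.0 kcal/mol: from 83.3 kcal/mol to 83.3 kcal/mol. Over 175 steps of the class, computed alike, that change has a median of 0.0 kcal/mol; its middle eight tenths run from -0.5 kcal/mol to +0.6 kcal/mol: this step lies inside that span. A small median move, 0.0 kcal/mol: what counts on a next step of this class computed alike is the allowance, 0.6 kcal/mol around the barrier at B3LYP/def2-SVP with the median added: it held in eight of ten or more of these steps. For this step too the sum came within the allowance: 83.3 kcal/mol, 0.0 kcal/mol from its barrier at B3LYP-D3(BJ)/def2-SVP; with nothing added the two barriers lie 0.0 kcal/mol apart; this step is one of the 175 steps counted.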